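`O=c1o[cH:9][cH:7][cH:3][cH:5]1.CC(C)/[CH:4]=[CH:1]/C>>CC(C)[C@@H:4]1[C@H:5]2C(=O)O[C@H:9]([CH:7]=[CH:3]2)[C@H:1]1C`

`O=c1o[cH:9][cH:7][cH:3][cH:5]1.COB(OC)/[CH:4]=[CH:1]/C>>COB(OC)[C@@H:4]1[C@H:5]2C(=O)O[C@H:9]([CH:7]=[CH:3]2)[C@H:1]1C`

The two reactions drawn here belong to one class: read from left to right, each is a Diels-Alder reaction of a 2-pyrone with an alkene.

The isopropyl member and the dimethoxyboryl member differ in a single group, the one on C4 of the alkene: an isopropyl group in the isopropyl member, a dimethoxyboryl group in the dimethoxyboryl member. C4 is itself an atom that gains a bond, and the group is attached directly to it, through its central carbon in the isopropyl member and through boron in the dimethoxyboryl member. Everything else is common to both members. The pyrone is a six-membered unsaturated lactone ring. Its carbonyl carbon is bonded to the ring oxygen and to C5, the ring oxygen is bonded to C9, and C9, C7, C3 and C5 form a chain of four carbons with double bonds at C7-C9 and C5-C3. The alkene has its double bond at C4-C1; C1 bears a methyl group, which stands trans to the group on C4. In both members two bonds form, C5-C4 and C9-C1, and no bond breaks. C4-C1, C5-C3 and C7-C9 each drop to a single bond, and C3-C7 rises to a double bond. Each product is a bridged bicyclic lactone with C5 and C9 as bridgeheads, joined by three bridges: the carbonyl carbon with the ring oxygen, C3-C7, and C4-C1.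

Either member's barrier starts from the separated molecules; which barrier is the lower is said only for gaps over 1.0 kcal/mol; no structure is optimised anew for the other kind of energy: geometries and harmonic frequencies are those of B3LYP-D3(BJ)/def2-SVP; all barriers here come from one level, B3LYP-D3(BJ)/def2-SVP, in the gas phase; 298.15 K and 1 atm, ideal gas, are the conditions of the free energies; at the saddle point the two molecules move as one: of two molecules' translation and rotation only one molecule's is left, and the free energy counts that loss where the electronic energy does not. The isopropyl member comes to a barrier of 18.3 kcal/mol in electronic energy, the dimethoxyboryl member to one of 12.7 kcal/mol, a gap of 5.6 kcal/mol with the dimethoxyboryl member as the lower. For the isopropyl member the barrier in free energy is 33.8 kcal/mol, for the dimethoxyboryl member it is 28.6 kcal/mol; the dimethoxyboryl member's is the lower by 5.2 kcal/mol. From electronic energy to free energy the isopropyl member's barrier moves by +15.5 kcal/mol and the dimethoxyboryl member's by +15.9 kcal/mol; the dimethoxyboryl member's barrier less the isopropyl member's makes a gap of -5.6 kcal/mol before the change and of -5.2 kcal/mol after, a move of 0.4 kcal/mol. Over 178 counted pairs, made of 125 reactions of this class, the sizes of the moves have these medians: 15.0 kcal/mol for a barrier, 0.4 kcal/mol for a gap; for eight of ten gaps the move is 0.7 kcal/mol or less; the order that is called in electronic energy, in 128 pairs, stands in free energy in 116, is turned round in 1 and is too close to call in 11; the count takes in this pair too. If a further pair of this class is in question, the gap in electronic energy carries over to free energy as it is, within 0.7 kcal/mol in eight cases of ten; against a gap's 0.4 kcal/mol, a barrier's own median move is 15.0 kcal/mol: twice as much or more; these numbers are on the change of the kind of energy alone, not on how true the harmonic treatment is. The gap of this pair moves by 0.4 kcal/mol, which lies within the 0.7 kcal/mol that covers eight cases of ten; the dimethoxyboryl member has the lower barrier in electronic energy and in free energy alike: the order holds.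

How often such an estimate holds was counted on some computed cases of the class; for further cases it may hold less often.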